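Student: What happens in this step, `CC[C-:8]([N+:6]#[C:7]C)[CH:5]=[C:3](C)[CH3:9]>>CC[C:8](/[N:6]=[CH:7]/C)=[CH:5]/[C:3](C)=[CH2:9]`?

Tutor: Let us begin with the bonds that have to change. H9-C9 breaks and H9-C7 forms, so one hydrogen moves from C9 to C7. As drawn, from left to right, this step is a [1,6] shift of hydrogen from a methyl group, cis to the dipole on the far carbon of the vinyl group, to the nitrile carbon of a C-vinyl nitrile ylide, giving a 2-azatriene.

Now look at what sits around those atoms. C9 is a methyl carbon on C3, and C3 bears a second methyl group. C3 is double-bonded to C5, and C5 is joined to C8. C8 carries an ethyl group, the formal negative charge and N6. N6 bears the formal positive charge and is triply bonded to C7, whose other substituent is a methyl group.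

Read across to the product and the rest of the chain comes into view. C9-C3 rises to a double bond, C5-C8 rises to a double bond, and C3-C5 drops to a single bond. N6 and C7 end up doubly bonded, C7 now holds the former H9, and the product carries no formal charges.

That leaves several open questions. How long are the two bonds to H9 at the saddle point? Which of them has come further? What happens along the chain meanwhile? What charge does the hydrogen carry on its way? How high is the climb, and where does the step end?

Take the lengths at the two ends of the path. The reactant structure has H9-C9 measuring 1.11 Å at the reactant end of the path, and the product structure has H9-C7 measuring 1.11 Å at the product end of the path. Between those ends, the optimised structure has lengths of 1.42 Å for H9-C7 and 1.31 Å for H9-C9 at the transition state.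

To see how far each bond has come, we turn to bond orders. By bond order is meant the Wiberg bond order in the IAO basis, by charge the IAO charge, at B3LYP-D3(BJ)/def2-SVP. The two bonds to H9 carry an H9-C7 bond order of 0.40 at the transition state and an H9-C9 bond order of 0.52. H9-C7 stands at 43% of its change in bond order, and H9-C9 stands at 44% of its change in bond order. Which one has come further? H9-C9 and H9-C7 are about equally far along at the transition state. The pair shows a synchronicity of 0.99 at the transition state. The transition state is central, and the path runs in one stage.

Along the chain, the computed structure carries a C9-C3 bond order of 1.25 at the transition state and a C5-C8 bond order of 1.28. Beside them stand a C3-C5 bond order of 1.52 and an N6-C8 bond order of 1.40.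

As for the travelling hydrogen, it holds 0.13 e on H9 at the reactant end of the path and 0.13 e on H9 at the transition state.

Now for the energies, and how high the climb is. The level is ωB97X-D/def2-SVP//B3LYP-D3(BJ)/def2-SVP in the gas phase, the energies are given in electronic energy and a barrier is counted from the reactant at its lowest located minimum, unless something else is named. The calculation gives a barrier that comes to 12.4 kcal/mol above the reactant at its lowest located minimum, in electronic energy at ωB97X-D/def2-SVP//B3LYP-D3(BJ)/def2-SVP in the gas phase. The step closes with a reaction energy of -22.6 kcal/mol between the reactant and the product, each at its lowest located minimum, in electronic energy at ωB97X-D/def2-SVP//B3LYP-D3(BJ)/def2-SVP in the gas phase.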